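`[CH:1]#[N+:2][NH-:3].CCOC(=O)[C:9]1=[CH:5]CCCC1>>CCOC(=O)[C@@:9]12CCCC[C@@H:5]1[NH:3][N:2]=[CH:1]2`

`[CH:1]#[N+:2][NH-:3].CCC[C:9]1=[CH:5]CCCC1>>CCC[C@:9]12CCCC[C@H:5]1[NH:3][N:2]=[CH:1]2`

Each of the two reactions drawn here, read from left to right, is a 1,3-dipolar cycloaddition of a nitrile imine to an alkene.

Both the ethoxycarbonyl member and the propyl member start from the same nitrile imine, a chain of three atoms: C1 carries one hydrogen and a triple bond to N2, N2 carries the formal positive charge, and N3 carries one hydrogen and the formal negative charge. The partner in both is a cyclohexene whose ring double bond joins C9, which has no hydrogen, to C5, which has one; the other four ring atoms are methylene groups. Two bonds form: C1-C9 and N3-C5. No bond breaks as drawn. C9-C5 drops to a single bond, and C1-N2, drawn triple in the nitrile imine, is drawn double in the product. The one group that is changed sits on C9, an atom that gains a bond: the ethoxycarbonyl member has the ethoxycarbonyl group there, joined through its carbonyl carbon, and the propyl member has a straight propyl chain. Each product is bicyclic: a new five-membered ring of C1, N2, N3, C5 and C9 shares C9-C5 with the six-membered ring. The formal charges are gone, N3 keeps its hydrogen, and C9 has four carbon neighbours, one of them the changed group.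

All barriers here come from one level, B3LYP-D3(BJ)/def2-SVP, in the gas phase; one set of geometries, from B3LYP-D3(BJ)/def2-SVP, serves both kinds of energy, and the harmonic frequencies come from there too; no lower barrier is named where the two lie within 1.0 kcal/mol; either member's barrier starts from the separated molecules; zero-point-corrected means that the zero-point energy of the harmonic vibrations is added to the electronic energy.

The ethoxycarbonyl member comes to a barrier of 4.2 kcal/mol in electronic energy, the propyl member to one of 7.8 kcal/mol: the ethoxycarbonyl member has the lower barrier, by 3.6 kcal/mol.

The ethoxycarbonyl member's barrier stands at 5.7 kcal/mol and the propyl member's at 9.2 kcal/mol in the zero-point-corrected energy; the gap is 3.5 kcal/mol, and the lower barrier is the ethoxycarbonyl member's.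

The ethoxycarbonyl member's barrier moves by +1.5 kcal/mol from electronic energy to the zero-point-corrected energy, the propyl member's by +1.4 kcal/mol; the gap, the propyl member's barrier less the ethoxycarbonyl member's, goes from +3.6 kcal/mol to +3.5 kcal/mol: a move of 0.1 kcal/mol.

For the 51 pairs counted in this class, which 66 reactions make up, by size, the median move is 1.4 kcal/mol for a barrier and 0.2 kcal/mol for a gap, and eight gaps of ten move by 0.3 kcal/mol or less; where the gap is called in electronic energy, in 34 pairs, the order holds in the zero-point-corrected energy in 32, turns in none and is too close to call in 2; this pair is one of those counted.

If a further pair of this class is in question, the gap in the zero-point-corrected energy is estimated as the gap in electronic energy, plus or minus 0.3 kcal/mol in eight cases of ten; a barrier by itself moves by 1.4 kcal/mol in the median, at least twice as far as a gap (0.2 kcal/mol); these numbers leave aside how near the harmonic treatment comes to the truth.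

This pair's gap moves by 0.1 kcal/mol, within the allowance of 0.3 kcal/mol; the pair's order holds: the ethoxycarbonyl member has the lower barrier in electronic energy and in the zero-point-corrected energy.

How often such an estimate holds was counted on some computed cases of the class; for further cases it may hold less often.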